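The bonds to be made and broken carry atom labels in the reaction as drawn: `C/[N+:7]([O-:4])=[CH:5]/c1ccccc1Cl.C[C:3]#[CH:1]>>C[N:7]1[O:4][C:3](C)=[CH:1][C@H:5]1c1ccccc1Cl`. The step drawn here, read from left to right, is a 1,3-dipolar cycloaddition of a nitrone to an alkyne. Two new bonds are drawn, C5-C1 and O4-C3. No bond breaks outright in the drawing: C5-N7 drops to a single bond, and the triple bond C1-C3 becomes a double bond. One molecule is the nitrone, a chain of the three atoms C5, N7 and O4. N7 carries a methyl group and the formal positive charge, O4 is the terminal oxygen with the formal negative charge, and C5 carries one hydrogen and an aryl ring with chlorine on the carbon next to the point of attachment. As drawn, the methyl group and the aryl ring stand on opposite sides of the C5-N7 double bond. The other molecule is propyne, a terminal alkyne. Its end carbon C1 carries one hydrogen, and its inner carbon C3 carries a methyl group. The labels pair the ends of the two molecules in one way: C5, the carbon end of the nitrone, meets the hydrogen-bearing C1, and the oxygen O4 meets the methyl-bearing C3. The neutral product holds a new ring of five atoms, with N7, O4, C3, C1 and C5 in that order around it. Its ring double bond is C1-C3, with the methyl group on C3 and a hydrogen on C1, and C5, now a stereocentre drawn with one defined configuration, bears hydrogen, the aryl ring, N7 and C1. Both barriers are electronic energies in the gas phase, counted from the separated molecules, on geometries from B3LYP-D3(BJ)/def2-SVP. Between M06-2X/def2-TZVP and ωB97M-V/def2-TZVP this step's barrier moves by -2.0 kcal/mol: from 16.5 kcal/mol to 14.5 kcal/mol. Eight of ten of the 194 steps of its class computed alike show a move between -1.9 kcal/mol and -0.8 kcal/mol, with a median of -1.2 kcal/mol: this step lies under the lower end of that span. Add the class's median to a barrier at M06-2X/def2-TZVP: in eight of ten or more of these steps the sum lay within 0.7 kcal/mol of the barrier at ωB97M-V/def2-TZVP; on a next step of the class allow for as much. For this step the sum is 15.3 kcal/mol and the barrier at ωB97M-V/def2-TZVP 14.5 kcal/mol: 0.8 kcal/mol apart, outside the allowance; without the median added the miss is 2.0 kcal/mol; this step is itself among the 194 steps counted.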